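Student: Which bonds change in this step, and what becomes of its barrier?

Tutor: Let us start with the groups at the reacting atoms, in the reaction as drawn: `O=[S@@:7](c1ccccc1F)[O:8][CH2:1][C:2]#[CH:4]>>O=[S@:7](c1ccccc1F)([CH:4]=[C:2]=[CH2:1])=[O:8]`. As drawn, from left to right, this step is a [2,3] rearrangement of a propargyl sulfinate to an allenyl sulfone. On the left, S7 carries three groups: a benzene ring with fluorine on the carbon next to the one bonded to sulfur, an unlabelled doubly bonded oxygen, and O8. O8 is bonded to C1, a methylene carbon. C1 is bonded to C2, and C2 is joined by a triple bond to C4, the alkyne end with its one hydrogen. Now read the changes. C4-S7 forms, which gives the sulfur a direct bond to carbon, and C1-O8 breaks. O8-S7 rises to a double bond, and S7 in the product has two doubly bonded oxygens. C2-C1 rises to a double bond and C4-C2 drops to a double bond, which makes the chain of C4, C2 and C1 an allene with C2 at its centre and C1 as its methylene end. At the saddle point, S7, O8, C1, C2 and C4 are the ring of five reacting atoms.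

Each barrier stands above the reactant at its lowest located minimum; every structure stays as optimised in the gas phase; a solvent model changes the energy alone; every barrier here is an electronic energy at B3LYP-D3(BJ)/def2-SVP. For this step the calculation gives a barrier of 35.6 kcal/mol in the gas phase and of 34.4 kcal/mol in a conductor-like polarizable continuum model of toluene; the shift with the change of medium is -1.2 kcal/mol. Looking at all 79 counted steps of this class, this change of medium moves the barrier by -1.0 kcal/mol in the median; -1.6 kcal/mol to -0.7 kcal/mol covers eight of ten steps; this step, itself counted, lies within that span. For a further step that belongs to this class, to get the barrier in the conductor-like model of toluene, take 1.0 kcal/mol off the one in the gas phase; the margin that goes with the estimate is 0.6 kcal/mol (so far does the span reach from its median); that margin is on the change of medium alone; the margin of this class is larger than half of its median shift (0.6 kcal/mol against 1.0 kcal/mol): in eight of ten counted steps the barrier shifts the same way, by -1.6 kcal/mol at one end and -0.7 kcal/mol at the other. On the present step 35.6 kcal/mol less 1.0 kcal/mol comes out at 34.6 kcal/mol, and the calculation in the conductor-like model of toluene has 34.4 kcal/mol; the two lie 0.2 kcal/mol apart, inside the margin; with nothing taken off the gap would be 1.2 kcal/mol.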